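In `C[C:1](=[CH2:9])[C:2](C1OCCO1)=[N+:7]=[N-:3]>>C[C:1]1=[C:2](C2OCCO2)[N:7]=[N:3][CH2:9]1`, C1 carries a methyl group and is bonded to C2, and C2 carries a dioxolane ring, attached through the carbon between that ring's two oxygens. The step drawn here, read from left to right, is a 1,5-electrocyclisation of a vinyldiazo compound to a 3H-pyrazole.

On the left, the reacting atoms form an open chain of five: C9, C1, C2, N7, N3. C9 is a methylene end with two hydrogens and no other group, double-bonded to C1. C2 is the diazo carbon. Next to it stands N7 with a formal plus charge, and at the end of the chain stands N3 with a formal minus charge. C9 and N3 are the two chain ends, and on this side they have no bond between them.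

The molecule on the right has no formal charges, and its new ring has five atoms. C9-N3 forms and joins the two chain ends, with C9 as the ring carbon that carries two hydrogens. Nothing falls apart in the drawing, since each atom keeps its partners. C9-C1 drops to a single bond, C1-C2 rises to a double bond, and the carbon-nitrogen bond of the diazo group drops to a single bond.

Electronic energies in the gas phase are used throughout; both levels are run on one set of geometries, from B3LYP-D3(BJ)/def2-SVP; a reaction energy is the difference between the reactant and the product, each at its lowest located minimum. From M06-2X/def2-TZVP to ωB97M-V/def2-TZVP this step's reaction energy goes from -10.3 kcal/mol to -14.2 kcal/mol; that is a shift of -3.9 kcal/mol. Among the 99 steps counted for this class, the median shift is -3.8 kcal/mol, with eight of ten between -4.5 kcal/mol and -3.5 kcal/mol; this step is among those counted and lies inside that span. On a further step of the class, the class's rule gives that step's reaction energy at ωB97M-V/def2-TZVP as the one at M06-2X/def2-TZVP less 3.8 kcal/mol, with a margin of 0.7 kcal/mol (how far that span reaches from its median); it is the shift's spread that the margin measures: how near either level comes to the true value is another matter. On this step: -10.3 kcal/mol less 3.8 kcal/mol gives -14.1 kcal/mol, against -14.2 kcal/mol at ωB97M-V/def2-TZVP; the difference, 0.1 kcal/mol, is inside the margin; without the median shift the two values lie 3.9 kcal/mol apart.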